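The forecaster could see the two drawn structures, the list of bonds that change, and the setting of the calculation; it could see no energy, no length and no bond order. The reactant `[H]/[N:7]=[N+:4](\[C-:6]=C)[CH2:9]N` carries a formal positive charge on N4 and a formal negative charge on the neighbouring carbon C6, and the aminomethyl carbon C9 is attached to N4. In the product `[H]/[N:7]=[N:4]\[C:6](=C)[CH2:9]N` both formal charges are gone and C9 is attached to C6. The C9-N4 bond breaks and the C9-C6 bond forms, so the step is a shift of one carbon between two adjacent atoms, and the reacting atoms C9, N4 and C6 form a ring of three atoms at the transition state.

The forecaster reasoned that the loss of the charge separation should make the step strongly exothermic. From that driving force it inferred that the transition state would be early. The forecaster argued that a migrating carbon bridging two centres with a single orbital should meet an appreciable barrier. It thought that the vinyl group and the cationic nitrogen next to C6 would stabilise the reactant, and that the amino group on C9 could help this carbon carry positive character in the bridge. The barrier was therefore expected to fall between that of a very facile shift and that of a forbidden rearrangement. For the geometry, the forecaster pictured C9-N4 as stretched only somewhat beyond a normal single bond, and it expected C9-C6 to be still long.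

The geometry comes before the energy. At the start of the migration the optimised structure has a C9-N4 distance of 1.53 Å at the reactant end of the path. At the saddle point the calculation finds a C9-N4 distance of 2.27 Å at the transition state. On this breaking bond, the forecast of 1.90 Å for C9-N4 was 0.37 Å too short. The other edge of the bridge shows a C9-C6 distance of 2.35 Å. The forecast of 2.20 Å for C9-C6 was 0.15 Å too short, which counts as a hit. Once the migration is complete, the new bond has a C9-C6 distance of 1.52 Å at the product end of the path.

How far has each bond come at the saddle point? In what follows, by bond order is meant the Wiberg bond order in the IAO basis, by charge the IAO charge, at B3LYP-D3(BJ)/def2-SVP. In this measure C9-N4 stands at 77% of its change in bond order at the transition state, whereas C9-C6 stands at 23% of its change in bond order. Across the pair, the two forming and breaking bonds have made 50% of their change in bond order on average. Regarding the place of the saddle point on the path, the blind forecast that the transition state would be early does not hold: this is a central transition state.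

There remains the height of the saddle point. As a convention, energies are given in electronic energy at ωB97M-V/def2-TZVP//B3LYP-D3(BJ)/def2-SVP in the gas phase, unless something else is named, and a barrier is counted from the minimum at the reactant end of the path. The computed path has a reaction energy in electronic energy between the minima at the two ends of the path at ωB97M-V/def2-TZVP//B3LYP-D3(BJ)/def2-SVP in the gas phase that comes to -36.3 kcal/mol. For the climb, the calculation gives a barrier in electronic energy above the minimum at the reactant end of the path at ωB97M-V/def2-TZVP//B3LYP-D3(BJ)/def2-SVP in the gas phase that comes to 37.6 kcal/mol. Set against this value, the blind forecast of 21.0 kcal/mol for the barrier in electronic energy above the minimum at the reactant end of the path at ωB97M-V/def2-TZVP//B3LYP-D3(BJ)/def2-SVP in the gas phase was 16.6 kcal/mol too low.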